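The forecaster pictured both hydrogens departing in one concerted event. It reasoned that the ring would become aromatic in that same event.

What do the structures show? The reactant `CC(=O)c1ccc([C:7]2=[CH:1][CH2:9]N(C)[CH2:3]2)cc1` is a five-membered ring with a methyl group on nitrogen. C3 and C9 flank that nitrogen, and each carries two hydrogens. C7 bears the acetylphenyl group and is joined by a double bond to C1. H3 leaves C3 and H9 leaves C9: C3-H3 breaks, H9-C9 breaks, and the new bond H9-H3 forms. Within the ring, C9-C1 rises to a double bond, C7-C3 rises to a double bond, and C1-C7 drops to a single bond. What remains is `CC(=O)c1ccc(-c2ccn(C)c2)cc1` beside a molecule of dihydrogen.

The step drawn here, read from left to right, is a loss of dihydrogen from a five-membered ring (a 1,4-elimination across the ring).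

How high should the climb be? The forecaster reasoned that two strong carbon-hydrogen bonds must stretch before the new bond between the hydrogens can repay the cost. It expected the aromatic ring of the product to ease the climb, compared with an all-carbon ring. The nitrogen lone pair should help somewhat as well. From these thoughts the forecaster inferred a figure for the barrier.

What should the transition state look like? The two breaking bonds were expected to be nearly symmetric. The acetylphenyl group on C7 was expected to polarize the structure slightly. The forecaster judged both breaking bonds to be greatly lengthened and the bond between the hydrogens to be advanced. It concluded that the transition state would be central.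

The energies come first. What follows is free energy (low modes after Grimme, 1 M) at ωB97M-V/def2-TZVP on geometries from B3LYP-D3(BJ)/def2-SVP in the gas phase wherever nothing else is named, with each barrier counted from the minimum at the reactant end of the path. For the whole step the calculation has a reaction energy in free energy (low modes after Grimme, 1 M) between the minima at the two ends of the path at ωB97M-V/def2-TZVP//B3LYP-D3(BJ)/def2-SVP in the gas phase that comes to -3.9 kcal/mol.

How high is the climb on the way there? The barrier in free energy (low modes after Grimme, 1 M) above the minimum at the reactant end of the path in the gas phase, always with the saddle point and the minima on both sides as optimised at B3LYP-D3(BJ)/def2-SVP, comes to 41.4 kcal/mol at B3LYP-D3(BJ)/def2-SVP, 44.3 kcal/mol at B3LYP-D3(BJ)/6-31G(d), 44.8 kcal/mol at M06-2X/6-311+G(d,p), 45.4 kcal/mol at ωB97X-D/6-311+G(d,p) and 43.7 kcal/mol at ωB97M-V/def2-TZVP. The blind forecast of 40.0 kcal/mol for the barrier in free energy (low modes after Grimme, 1 M) above the minimum at the reactant end of the path at ωB97M-V/def2-TZVP//B3LYP-D3(BJ)/def2-SVP in the gas phase came out 3.7 kcal/mol too low.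

Next come the two bonds to the leaving hydrogens. The reactant has H9-C9 at 1.12 Å at the reactant end of the path and C3-H3 at 1.12 Å. The optimised saddle structure has H9-C9 at 1.51 Å at the transition state; the forecast of 1.47 Å for H9-C9 came out 0.04 Å too short, which counts as a hit. On the other side of the nitrogen, the same structure has C3-H3 at 1.49 Å; the forecast of 1.52 Å for C3-H3 came out 0.03 Å too long, which counts as a hit. H9-C9 at the transition state, 1.51 Å, and C3-H3, 1.49 Å, are about the same. The bond between the two hydrogens appears with H9-H3 at 1.12 Å at the transition state and H9-H3 at 0.76 Å at the product end of the path.

What do the electrons do at that point? The charges are IAO charges and the bond orders are of Wiberg's kind, in the IAO basis, at B3LYP-D3(BJ)/def2-SVP. The three bonds to hydrogen carry a bond order of 0.47 for H9-C9 at the transition state, a bond order of 0.49 for C3-H3 and a bond order of 0.39 for H9-H3. Around the ring the calculation has a bond order of 1.22 for C9-C1, a bond order of 1.17 for C7-C3 and a bond order of 1.58 for C1-C7. The first leaving atom appears as H9 with a charge of 0.10 e at the reactant end of the path beside H9 with a charge of -0.02 e at the transition state. Its partner appears as H3 with a charge of 0.09 e at the reactant end of the path beside H3 with a charge of -0.01 e at the transition state.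

How far has the step come at the saddle point? The path runs in one stage, and along the path H9-C9 and C3-H3 change together. H9-C9 and C3-H3 are about equally far along at the transition state. On average the three forming and breaking bonds stand at 45% of their change in bond order at the transition state, with a synchronicity of 0.94 at the transition state. The blind forecast that the transition state would be central holds: the transition state is central.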